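Here is the step as drawn: `CC(=O)OC[C:3]#[C:5][CH2:7][S:9][CH:4]=[CH2:8]>>CC(=O)OC[C:3]([CH2:8][CH:4]=[S:9])=[C:5]=[CH2:7]`. The forecaster pictured both bond changes in one cyclic transition state. As drawn, from left to right, this step is a propargyl Claisen-type [3,3]-sigmatropic rearrangement to an allene.

I read the drawing myself now, atom by atom. S9 carries the vinyl carbons C4 and C8 on one side. On its other side sits the methylene carbon C7. C7 is joined to C5, and C5 is triple-bonded to C3. C3 carries a second methylene, and that one holds the ester group. So C8, C4, S9, C7, C5 and C3 make a chain of six atoms. C8-C3 forms. S9-C7 breaks. C4-S9 rises to a double bond. C8-C4 drops to a single bond. C7-C5 rises to a double bond. C5-C3 goes from triple to double. That is my bookkeeping, and I commit to it.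

I go back to the forecaster and follow its road to a barrier. The forecaster reasoned that the methylene on C3 would act as an ordinary alkyl substituent. It thought that group would leave the barrier close to that of the parent system. The forecaster reasoned that weak, long bonds from sulfur to carbon would make S9-C7 easy to stretch. It expected that ease to lower the barrier. It also expected the sp carbon C3 to accept the new bond a bit less readily than an alkene carbon would. The forecaster concluded with one figure for the barrier.

Next I follow its thoughts on the geometry. The forecaster reasoned that the carbon-carbon bond would form at a long distance in a pericyclic step. It expected S9-C7 to begin as a long single bond to sulfur, and it expected that bond to be stretched further at the transition state. The forecaster judged the step to be roughly thermoneutral, given a weak carbon-sulfur double bond in the product. It assumed both bonds would be part made and part broken. It concluded that the transition state would sit centrally between reactant and product.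

That is the whole forecast. I turn to the calculation and take the energy first. What follows is electronic energy with zero-point energy at M06-2X/def2-TZVP on geometries from B3LYP-D3(BJ)/def2-SVP in the gas phase, with each barrier counted from the minimum at the reactant end of the path, wherever nothing else is named. Level after level on the same structures (the saddle point and the minima on both sides, from B3LYP-D3(BJ)/def2-SVP), the barrier in electronic energy with zero-point energy above the minimum at the reactant end of the path in the gas phase reads 19.2 kcal/mol at B3LYP-D3(BJ)/def2-SVP, 20.3 kcal/mol at B3LYP-D3(BJ)/def2-TZVP, 21.0 kcal/mol at PBE0-D3(BJ)/def2-TZVP, 26.0 kcal/mol at ωB97M-V/def2-TZVP and 24.8 kcal/mol at M06-2X/def2-TZVP. The blind forecast of 28.0 kcal/mol for the barrier in electronic energy with zero-point energy above the minimum at the reactant end of the path at M06-2X/def2-TZVP//B3LYP-D3(BJ)/def2-SVP in the gas phase lies 3.2 kcal/mol over the calculated value.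

Now the new bond. Its end point is C8-C3 measuring 1.53 Å at the product end of the path. I step back to the saddle point, where the optimised structure has C8-C3 measuring 2.09 Å at the transition state. The forecast of 2.30 Å for C8-C3 is 0.21 Å longer than the calculated value.

I take the bond to sulfur in the same way. The starting point is S9-C7 measuring 1.85 Å at the reactant end of the path. The transition state then shows S9-C7 measuring 2.28 Å at the transition state. As for this stretch, the forecast of 2.45 Å for S9-C7 is 0.17 Å longer than the calculated value.

One question remains, the look of the transition state. Charges are IAO charges and bond orders are Wiberg bond orders in the IAO basis, at B3LYP-D3(BJ)/def2-SVP. On sulfur I see S9 with a charge of 0.14 e at the reactant end of the path, then S9 with a charge of -0.01 e at the transition state. The two bonds in play carry a bond order of 0.40 for C8-C3 and a bond order of 0.49 for S9-C7. In the vinyl part I find a bond order of 1.40 for C4-S9 and a bond order of 1.50 for C8-C4. In the alkyne part I find a bond order of 1.45 for C7-C5 and a bond order of 2.31 for C5-C3. C8-C3 has covered 41% of the way to its product bond order, and S9-C7 has covered 48% of the way to its product bond order. On average the two forming and breaking bonds stand at 45% of their change in bond order. I note a synchronicity of 0.92 at the transition state. The blind forecast that the transition state would be central holds: the transition state is central.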